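`COc1cccc(/[CH:8]=[CH:2]\[CH2:9][O:1][C:6]#[N:4])c1`

On the left of the drawing, C8 carries a methoxy-substituted aryl ring and is joined by a double bond to C2. C2 is joined to the methylene carbon C9, and C9 bears O1, the oxygen of a cyanate group whose carbon C6 is triple-bonded to N4. The reaction as drawn is `COc1cccc(/[CH:8]=[CH:2]\[CH2:9][O:1][C:6]#[N:4])c1>>COc1cccc([C@@H:8]([CH:2]=[CH2:9])[N:4]=[C:6]=[O:1])c1`.

On the right, N4 stands on C8, which now bears the aryl ring, a hydrogen and the vinyl group ending in C9. O1, C6 and N4 stay joined in a row on both sides. N4-C8 forms and O1-C9 breaks, C9-C2 rises to a double bond, C2-C8 drops to a single bond, C6-N4 drops to a double bond, and C6-O1 rises to a double bond.

As drawn, from left to right, this step is a [3,3]-sigmatropic rearrangement of an allylic cyanate or thiocyanate to an isocyanate or isothiocyanate.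

The forecaster expected a barrier below those of shifts among carbon atoms alone. It reasoned that the isocyanate would lie well below the cyanate in energy. The forecaster thought that C8 would be able to stabilize positive charge through its aryl ring. It argued that O1 would be a good leaving group at the unsubstituted C9. The forecaster concluded that O1-C9 would stretch before N4-C8 closed. The forecaster judged that the transition state would be central because the bond changes should already be in progress there. The forecaster expected the path to run in one stage with a single saddle point and no intermediate.

Now the path. Here the level is B3LYP-D3(BJ)/def2-SVP in the gas phase, energies are told in electronic energy and a barrier is measured from the minimum at the reactant end of the path, save where something else is named. Bond orders are Wiberg bond orders in the IAO basis. The two bonds to watch are N4-C8 and O1-C9, and the point at 1% of the stretch of the path in which the bonds change has an electronic energy at B3LYP-D3(BJ)/def2-SVP in the gas phase of 6.2 kcal/mol above the minimum at the reactant end of the path, with 2.88 Å for N4-C8 (bond order 0.01), 1.54 Å for O1-C9 (0.78).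

Where does the transition state lie along this stretch? The transition state is reached at 30% of the stretch of the path in which the bonds change. The blind forecast that the transition state would be central does not hold: at the transition state the two forming and breaking bonds stand, on average, at 38% of their change in bond order; under 40% counts as early and over 60% as late, so it is early; the per cent of the stretch measures something else, the place on the way.

Do O1-C9 and N4-C8 change one after the other? The blind forecast that O1-C9 would change before N4-C8 along the path holds: along the path N4-C8 lags behind O1-C9. O1-C9 has made half of its change by 23% of the stretch of the path in which the bonds change, while N4-C8 has made half of its change by 65% of that stretch.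

How many stages does the path pass through? The blind forecast that the path would run in one stage holds: the path runs in one stage.

How high is the climb to the saddle point? The calculation gives an 18.9 kcal/mol barrier at ωB97M-V/def2-TZVP//B3LYP-D3(BJ)/def2-SVP in the gas phase, in electronic energy, above the minimum at the reactant end of the path. Beside it stands a 13.9 kcal/mol barrier at B3LYP-D3(BJ)/def2-SVP in the gas phase, in electronic energy, above the minimum at the reactant end of the path. The blind forecast of 22.0 kcal/mol for the barrier in electronic energy above the minimum at the reactant end of the path at B3LYP-D3(BJ)/def2-SVP in the gas phase turned out 8.1 kcal/mol too high.

Then N4-C8 and O1-C9 are the bonds to look at again, and the point at 99% of the stretch of the path in which the bonds change has an electronic energy at B3LYP-D3(BJ)/def2-SVP in the gas phase of 14.8 kcal/mol below the minimum at the reactant end of the path, with 1.52 Å for N4-C8 (bond order 0.88), 2.85 Å for O1-C9 (0.01).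

From the point at 99% of that stretch the energy has 13.5 kcal/mol yet to fall to the minimum at the product end of the path. The step has a -28.3 kcal/mol reaction energy at B3LYP-D3(BJ)/def2-SVP in the gas phase, in electronic energy, between the minima at the two ends of the path.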